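`FC(F)[C:8]#[N+:5][N-:9][C:1]1=[C:6]([CH3:2])CCC1`

The bonds to be made and broken are H2-C8 and H2-C2, and the drawing of the step holds both: `FC(F)[C:8]#[N+:5][N-:9][C:1]1=[C:6]([CH3:2])CCC1>>FC(F)/[CH:8]=[N:5]/[N:9]=[C:1]1/CCC[C:6]1=[CH2:2]`. The step drawn here, read from left to right, is a [1,6] shift of hydrogen from a methyl group, cis to the dipole on the far carbon of the vinyl group, to the nitrile carbon of an N-vinyl nitrile imine, giving an azine. This shift is one of two rival steps of this nitrile imine, and this calculation does not show it to beat the other, ring closure to a 4H-pyrazole. On the left stands `[CH3:2][C:6]1=[C:1]([N-:9][N+:5]#[C:8]C(F)F)CCC1`, built on a five-membered carbon ring whose double bond is C6-C1. The methyl carbon C2 is attached at C6, and the nitrile imine chain is attached at C1 through N9. N9 bears the formal minus charge and N5 the formal plus charge, and N5 is joined to C8 by a triple bond. C8 carries a difluoromethyl group and, on this side, no hydrogen. On the right stands `[CH2:2]=[C:6]1CCC/[C:1]1=[N:9]/[N:5]=[CH:8]/C(F)F`, the azine, an isomer of the reactant with no formal charges. H2 is one of the three hydrogens on C2 in the reactant. H2-C2 breaks, and C2 ends up as a methylene end with two hydrogens. H2-C8 forms, and C8 now carries the former H2 beside its difluoromethyl group. C2-C6 rises to a double bond, which lies outside the ring. C6-C1 drops to a single bond, and C1-N9 rises to a double bond. The triple bond between C8 and N5 is a double bond on the product side. In the product N9 and N5 each have one double bond to carbon: N9 to C1, N5 to C8. In this class one molecule becomes another; both reaction energies are taken between the reactant and the product, each at its lowest located minimum, the reactant side's energy being taken off the product side's; energies, geometries and harmonic frequencies alike come from B3LYP-D3(BJ)/def2-SVP, gas phase; ideal gases, 1 atm for each species, 298.15 K: so the free energies are defined; the entropy term is the step's change of entropy times minus the temperature, and entropy that is lost gives that term a plus sign. In electronic energy the reaction energy is -22.5 kcal/mol, in free energy -21.3 kcal/mol: this step's correction comes to +1.2 kcal/mol. The entropy term alone comes to +1.1 kcal/mol: as many molecules leave as entered, and what changes is mostly vibration; zero-point energy and thermal enthalpy account for the other +0.1 kcal/mol of the correction. Taking every class together, over 17,607 computed steps in which one molecule becomes another, none larger than 26 non-hydrogen atoms, the correction has a median of +0.1 kcal/mol, and four in five lie between -1.6 kcal/mol and +3.1 kcal/mol; without a class to go by, the rule by the count of molecules gives the estimate: the electronic reaction energy itself, with a margin of 3.0 kcal/mol. In this class by itself 99 steps are counted: a median correction of +1.4 kcal/mol, with four in five from +0.6 kcal/mol to +2.5 kcal/mol; this step's own correction lies inside that range. Knowing the class sharpens the estimate: add 1.4 kcal/mol to the electronic reaction energy of a further step to reach the one in free energy, margin 1.1 kcal/mol, and at least four in five of the counted corrections lie that near the median; both margins are on the correction between the two kinds of energy, neither on the level's own error; this class's margin exceeds half of its median correction (1.1 kcal/mol against 1.4 kcal/mol): four in five counted steps are corrected the same way, by anything from +0.6 kcal/mol to +2.5 kcal/mol, so the class's rule gives the sign rather than the amount. On this step the rule by the count of molecules adds nothing: -22.5 kcal/mol against -21.3 kcal/mol computed, 1.2 kcal/mol apart, inside the count's margin of 3.0 kcal/mol. With the class's median instead, -22.5 kcal/mol plus 1.4 kcal/mol makes -21.1 kcal/mol, 0.2 kcal/mol away from the computed -21.3 kcal/mol, inside the class's margin of 1.1 kcal/mol; here the class's rule comes nearer.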